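In `C#[C:6][CH:7](C)[O:3][C:2](N)=O>>C[CH:7]=[O:3].C#[C:6][C:2](N)=O`, a methyl group and a hydrogen sit on C7, while an amino group and a doubly bonded oxygen sit on C2. Sorted by what happens to the bonds, this step stands with steps that start from one molecule, from two public data sets, recomputed at one level, in which likewise a carbon-carbon bond forms, a carbon-carbon bond breaks, a carbon-oxygen bond breaks and a carbon-oxygen single bond becomes a double bond. The class takes in which changing bonds share an atom and leaves out all else in a structure; in size the members go up to 10 non-hydrogen atoms. The reactant is a carbamate, an ester of carbamic acid. Its ether-type oxygen, O3, has two single bonds, one to C2, the carbonyl carbon of the carbamate group, and one to C7, a secondary carbon. C7 also carries the ethynyl group through C6, the inner alkyne carbon, which is triple-bonded to a terminal carbon bearing one hydrogen. The four reacting atoms thus make an open chain, C2, O3, C7 and C6, with C2 and C6 at its two ends. Two bonds of this chain break: C2-O3 and C7-C6. One new bond forms, C2-C6, between the ends of the chain, and at the saddle point the reacting atoms form a ring of four atoms. C7-O3 rises to a double bond. One molecule gives two. The products are acetaldehyde, `C[CH:7]=[O:3]`, whose C7 now bears a double bond to O3, and propiolamide, `C#[C:6][C:2](N)=O`, whose C2 now bears the ethynyl group through C6. Both barriers count from the minimum at the reactant end of the path, at B3LYP-D3(BJ)/def2-SVP, with geometries and harmonic frequencies of that level, as an ideal gas at 298.15 K and 1 atm; in this class one molecule passes through the saddle point. To the electronic barrier are added the changes in zero-point energy and thermal enthalpy and the entropy term, which is minus the temperature times the change in entropy. This step's barrier: 84.2 kcal/mol in electronic energy, 81.5 kcal/mol in free energy; the correction is -2.7 kcal/mol. Over 101 counted steps of the class: a median correction of -2.6 kcal/mol, -4.7 kcal/mol to -1.3 kcal/mol for four in five; this step's correction lies inside that range. With only the electronic barrier of a further step in hand: take off 2.6 kcal/mol, keep 2.1 kcal/mol as margin; at least four of five counted steps lay inside. Tried on this step: 84.2 kcal/mol with 2.6 kcal/mol taken off comes to 81.6 kcal/mol; the calculation gives 81.5 kcal/mol: 0.1 kcal/mol off, inside the margin.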